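Which bonds are made and broken in `N#Cc1cccc([C@H:8]2[CH:10]=[CH:2][CH2:6][CH:5]=[CH:3]2)c1>>N#Cc1cccc(-[c:8]2[cH:10][cH:2][cH:6][cH:5][cH:3]2)c1.[H][H]`, and what barrier does this step have? As drawn, from left to right, this step is a loss of dihydrogen from a cyclohexa-1,4-diene to an arene.

H8-H6 has to form, H8-C8 has to break and C6-H6 has to break. These three bonds all involve the two hydrogens H8 and H6, and the remaining changes lie in the ring that carries them.

The reactant is a six-membered carbon ring, and its atoms run in the order C8, C10, C2, C6, C5, C3 and back to C8. Its two drawn double bonds are C10-C2 and C5-C3. C8 and C6 are the two saturated ring atoms, and they stand opposite each other, three bonds apart along either path around the ring. C8 carries H8 and a benzene ring, and this benzene ring has a cyano group meta to the point of attachment. C6 carries H6 and a second hydrogen, which stays in place. C10, C2, C5 and C3 each carry one hydrogen. The molecule has no formal charge. The cyano group and its benzene ring hold none of the bonds that change, and the link from C8 to that ring is drawn as a single bond on both sides of the arrow.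

Within the six-membered ring, C8-C10, C8-C3, C2-C6 and C6-C5 gain double-bond character, while C10-C2 and C5-C3 lose double-bond character. New in the product is a second benzene ring, in which C8 bears the cyano-substituted ring and no hydrogen, and C6 bears a single hydrogen. H8 and H6 are now bonded to each other in a molecule of dihydrogen.

In this class one molecule passes through the saddle point; level, geometries and harmonic frequencies: B3LYP-D3(BJ)/def2-SVP, gas phase; both barriers count from the reactant at its lowest located minimum. Zero-point energy is what a molecule's vibrations keep at absolute zero; a barrier takes in its change from starting point to saddle point. 45.6 kcal/mol in electronic energy, 40.5 kcal/mol with zero-point energy: a correction of -5.1 kcal/mol. In the 74 reactions counted for this class the median correction is -4.6 kcal/mol, four in five from -5.0 kcal/mol to -4.4 kcal/mol. Among these reactions a correction of -4.6 kcal/mol brought the electronic barrier to the one with zero-point energy, within a margin of 0.4 kcal/mol, in at least four cases in five. Here: 45.6 kcal/mol less 4.6 kcal/mol leaves 41.0 kcal/mol, against 40.5 kcal/mol computed: 0.5 kcal/mol apart, outside the margin.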